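In `Fc1ccc([C:6]#[N+:8][O-:4])cc1.C[C:5]#[C:3]C=O>>C[c:5]1[c:6](-c2ccc(F)cc2)[n:8][o:4][c:3]1C=O` the bonds that have to be made are C6-C5 and O4-C3. As drawn, from left to right, this step is a 1,3-dipolar cycloaddition of a nitrile oxide to an alkyne. Nothing drawn has to be broken outright. What gives way is multiple bonding: C6-N8 is a triple bond on the left and a ring bond on the right, and C5-C3 is likewise a triple bond on the left and a ring bond on the right.

The left-hand molecule is an aryl nitrile oxide. Its benzene ring has a fluorine para to the ring carbon that carries C6. From C6 the chain runs to N8, which has the formal plus charge, and on to O4, which has the formal minus charge. Its partner is a small alkynyl aldehyde, four carbons long. C5 and C3 are the two alkyne carbons: C5 carries a methyl group and C3 carries the aldehyde group, and neither has a hydrogen on it.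

The two molecules combine into one, an isoxazole, with every atom of the left side present in it. This product has a ring of five atoms and carries no formal charges. The aryl-bearing C6 stands next to the methyl-bearing C5, the aldehyde-bearing C3 stands next to the ring oxygen O4, and N8 lies between O4 and C6. C6 has two neighbours on the left and three on the right, and O4 goes from one neighbour to two.

The comparison is of electronic energies in the gas phase; a reaction energy is the difference between the separate, relaxed molecules of the two sides; the geometries come from B3LYP-D3(BJ)/def2-SVP and stay the same at both levels. From B3LYP-D3(BJ)/def2-SVP to ωB97M-V/def2-TZVP this step's reaction energy goes from -80.8 kcal/mol to -83.6 kcal/mol: the reaction energy shifts by -2.8 kcal/mol. Among the 231 steps counted for this class, the shift has its median at -3.5 kcal/mol; -4.5 kcal/mol to -2.6 kcal/mol holds eight of ten; this step is among those counted and lies inside that span. For a further step in this class, the estimate of the reaction energy at ωB97M-V/def2-TZVP is the value at B3LYP-D3(BJ)/def2-SVP less 3.5 kcal/mol, allowing 1.0 kcal/mol, as far as that span reaches from the median; such a margin covers the move from one level to the other and says nothing of the error left at the second. This step by the rule: -80.8 kcal/mol less 3.5 kcal/mol comes to -84.3 kcal/mol; the value computed at ωB97M-V/def2-TZVP is -83.6 kcal/mol, 0.7 kcal/mol away, inside the margin.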